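In `CCOC(=O)[C:2](=[CH2:6])[CH2:3][Se@:9](C)=[O:7]>>CCOC(=O)[C:2]([CH2:6][O:7][Se:9]C)=[CH2:3]` the selenium atom Se9 carries a methyl group and the oxygen O7, and it is bonded to the methylene carbon C3. C3 is attached to C2, and C2 carries the ethyl ester group and, through a double bond, the methylene end C6. In the product O7 is bonded to C6, the methyl group is still on Se9, and C3 is the methylene end on C2.

The step drawn here, read from left to right, is a [2,3]-sigmatropic rearrangement of an allylic sulfoxide or selenoxide (the Mislow-Evans type).

Which bonds change on the way across? C6-O7 forms and C3-Se9 breaks. C2-C3 rises to a double bond. C6-C2 drops to a single bond, and Se9-O7 drops to a single bond.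

Where do the structures come from? The saddle point and the minima on both sides were optimised at B3LYP-D3(BJ)/def2-SVP in the gas phase. At the saddle point the reacting atoms C2, C3, Se9, O7 and C6 form a ring of five atoms. Each other level here is a single point on those same structures.

Two questions remain open. What does going from the geometry's own level to each of the others do to the barrier, and how high is the barrier at each of them? Unless something else is named, an energy here is an electronic energy at B3LYP-D3(BJ)/def2-SVP in the gas phase and a barrier is counted from the reactant at its lowest located minimum.

Start with the two levels that change the basis set and keep the functional. Set against B3LYP-D3(BJ)/def2-SVP, B3LYP-D3(BJ)/6-31G(d)//B3LYP-D3(BJ)/def2-SVP lowers the barrier, counted from the reactant at its lowest located minimum, by 1.3 kcal/mol; both barriers are in electronic energy in the gas phase. Set against B3LYP-D3(BJ)/def2-SVP, B3LYP-D3(BJ)/def2-TZVP//B3LYP-D3(BJ)/def2-SVP moves the barrier, counted from the reactant at its lowest located minimum, by 0.4 kcal/mol: the two values count as about the same; both barriers are in electronic energy in the gas phase.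

The remaining level changes the functional and keeps the basis set of the geometry's level. Set against B3LYP-D3(BJ)/def2-SVP, ωB97X-D/def2-SVP//B3LYP-D3(BJ)/def2-SVP raises the barrier, counted from the reactant at its lowest located minimum, by 4.4 kcal/mol; both barriers are in electronic energy in the gas phase.

Now the barriers themselves, in that same order of levels. Keeping the structures of the saddle point and of the minima on both sides as B3LYP-D3(BJ)/def2-SVP gave them, the barrier in electronic energy above the reactant at its lowest located minimum in the gas phase is 9.5 kcal/mol at B3LYP-D3(BJ)/def2-SVP, 8.2 kcal/mol at B3LYP-D3(BJ)/6-31G(d), 9.9 kcal/mol at B3LYP-D3(BJ)/def2-TZVP and 13.9 kcal/mol at ωB97X-D/def2-SVP.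

What about the step as a whole, from the reactant across to the product? The calculation arrives at a reaction energy of -14.6 kcal/mol at B3LYP-D3(BJ)/def2-SVP in the gas phase, in electronic energy, between the reactant and the product, each at its lowest located minimum. The single points, in the same order, begin with a reaction energy of -14.7 kcal/mol at B3LYP-D3(BJ)/6-31G(d)//B3LYP-D3(BJ)/def2-SVP in the gas phase, in electronic energy, between the reactant and the product, each at its lowest located minimum. Next comes a reaction energy of -9.8 kcal/mol at B3LYP-D3(BJ)/def2-TZVP//B3LYP-D3(BJ)/def2-SVP in the gas phase, in electronic energy, between the reactant and the product, each at its lowest located minimum. The last single point gives a reaction energy of -16.4 kcal/mol at ωB97X-D/def2-SVP//B3LYP-D3(BJ)/def2-SVP in the gas phase, in electronic energy, between the reactant and the product, each at its lowest located minimum.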